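How high is the barrier when a ring swings past its neighbour across a single bond? Take the drawings before any figure, and read what flanks that bond. The energies and coordinates are those of OrbMol v2 (a neural network potential). Keep the drawings in view for this question. Each shows the passage of two linked aromatic rings through one plane. In each, find the bond between the rings, then name the atoms on either side of it, and then see which atoms come face to face as the rings come into line.

We start with `n1c2ccc(Br)[cH:3][n:4]2[c:5](-[c:6]2[cH:8]c(C(=O)N3Cc4c(cccc4)CC3)c(c[c:1]2O)O)[n:7]1`, case A. Its moving bond joins a fused triazole, whose pyridine ring carries a bromine, to a benzene ring carrying hydroxy groups and an amide whose nitrogen sits in a fused ring system. Around C5-C6 of case A, N7 is bare, N4 belongs to a fused ring, C8 bears a hydrogen and C1 bears a hydroxy group. In the flat form of case A N4 lines up with C8, and N7 with C1. The twist of one ring against the other of case A goes from about 30° in the form it leaves to 1° at the transition state and to about 30° in the form it reaches. At the transition state, where N4 of case A meets C8, H3···H8 is down to 1.76 Å.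

Next is `C(CC)CN(c1cc(C)[n:15][c:9]2[n:10]([n:14]nc21)-[c:11]1[cH:12]cc(c[c:13]1S(=O)(=O)C)C(C)C)CC`, case B. Here a triazole is fused to a pyridine ring, which holds a methyl group and an amino group with butyl and ethyl arms, and a ring nitrogen of that triazole carries a benzene ring with an isopropyl group and a methylsulfonyl group. Around N10-C11 of case B, N14 is bare, C9 belongs to a fused ring, C12 bears a hydrogen and C13 bears a sulfonyl group. In the flat form of case B C9 lines up with C12, and N14 with C13. The twist about N10-C11 of case B goes from about 70° in the form it leaves to 11° at the saddle and to about 65° in the form it reaches. At the transition state, where C9 of case B meets C12, N15···H12 is down to 2.14 Å.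

Last comes `c1c[c:20](Br)[c:17]([cH:19]c1)-[n:24]1[c:23]2c(C(CC(C)(C)[CH2:22]2)=O)c(C)[n:18]1`, case C. A pyrazole with a methyl group on the carbon beside N18 carries a benzene ring with a bromine, and the pyrazole is fused to a carbon ring holding a ketone and a carbon with paired methyl groups. Next to the axis of case C, N18 is bare, C23 belongs to a fused ring, C19 bears a hydrogen and C20 bears a bromine. In the flat form of case C C23 lines up with C19, and N18 with C20. In the form it leaves the angle between the two ring planes of case C is about 75°, at the transition state 6°, in the form it reaches about 70°. Where C23 of case C passes C19, H22···H19 closes to 1.82 Å at the saddle.

Now lay the drawings side by side, and read the group facing each bare nitrogen. The potential stands in for ωB97M-V in def2-TZVPD. How do the barriers rank? Counting starts at the starting form, with gas-phase electronic energy. The computation yields a barrier of 2.0 kcal/mol for case A and a barrier of 8.0 kcal/mol for case B. It then gives a 13.3 kcal/mol barrier for case C. One starting conformer of each molecule was followed. End minus start of case A is 0.6 kcal/mol, too little to call one the lower. The end of case B lies at 0.1 kcal/mol against the start, which counts as level. End minus start of case C comes to 0.2 kcal/mol, and the two count as level. A single way over the top was found per molecule, and more may exist. Put the figures beside the drawings again. The barriers rise in the order case A, case B, case C. Read that order with care, against the groups named above. These are different molecules, so a gap in barrier need not come from the axis alone.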